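Student: What happens in this rearrangement, and how high does its barrier stand at each level of theory?

Start with the structure of the reactant, `C=[C:7]([CH:4]=[O:2])[CH:3]=O`. C7 is the central carbon. It carries a terminal methylene group through a double bond, and it carries two aldehyde groups. One aldehyde is C4 with its oxygen O2, the other is C3 with an oxygen of its own. In the product, `C=[C:7]=[CH:4][O:2][CH:3]=O`, C3 sits on O2 and has left C7. C3-O2 forms and C7-C3 breaks, so the whole formyl group moves from carbon to oxygen. C7-C4 rises to a double bond, which leaves C7 with two double bonds, one to the methylene carbon and one to C4. C4-O2 drops to a single bond. The product is a formate ester whose oxygen is attached to the end of an allene.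

At the saddle point the reacting atoms C7, C4, O2 and C3 form a ring of four atoms. The saddle point and the minima on both sides were optimised at B3LYP-D3(BJ)/def2-SVP, and the other two levels are single points on those geometries.

Two questions are open. How high is the barrier at the level of the geometries? What does each of the other two levels give for it?

A convention comes before any energy: energies are given in electronic energy at B3LYP-D3(BJ)/def2-SVP in the gas phase, unless something else is named, and a barrier is counted from the minimum at the reactant end of the path.

For the climb to the four-membered ring, on the geometries optimised at B3LYP-D3(BJ)/def2-SVP, the saddle point's and those of the minima on both sides, the barrier in electronic energy above the minimum at the reactant end of the path in the gas phase comes to 58.5 kcal/mol at B3LYP-D3(BJ)/def2-SVP, 58.0 kcal/mol at B3LYP/def2-SVP and 60.0 kcal/mol at ωB97M-V/def2-TZVP.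

The reaction energies are a separate matter. The geometry's own level yields a reaction energy of 20.4 kcal/mol in electronic energy between the minima at the two ends of the path at B3LYP-D3(BJ)/def2-SVP in the gas phase. Next to it stands a reaction energy of 19.4 kcal/mol in electronic energy between the minima at the two ends of the path at B3LYP/def2-SVP//B3LYP-D3(BJ)/def2-SVP in the gas phase. The third level returns a reaction energy of 19.2 kcal/mol in electronic energy between the minima at the two ends of the path at ωB97M-V/def2-TZVP//B3LYP-D3(BJ)/def2-SVP in the gas phase.

Now the shifts of the barrier against the geometry's own level, in the same order. Going from B3LYP-D3(BJ)/def2-SVP to B3LYP/def2-SVP//B3LYP-D3(BJ)/def2-SVP, in electronic energy in the gas phase, moves the barrier, counted from the minimum at the reactant end of the path, by 0.5 kcal/mol, which counts as about the same. Going from B3LYP-D3(BJ)/def2-SVP to ωB97M-V/def2-TZVP//B3LYP-D3(BJ)/def2-SVP, in electronic energy in the gas phase, raises the barrier, counted from the minimum at the reactant end of the path, by 1.4 kcal/mol.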